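Which bonds have to be made and which broken in `C[N:5]=[N+:4]=[N-:8].CC(C)(C)C[C:1]#[CH:7]>>CC(C)(C)C[c:1]1[n:8][n:4][n:5](C)[cH:7]1`? Two bonds form, N5-C7 and N8-C1, and they close a ring of five atoms: C1, N8, N4, N5 and C7. No atom loses a neighbour as drawn. The methyl group stays on N5, C7 keeps its hydrogen, and the methylene group with its tert-butyl end stays on C1.

The step drawn here, read from left to right, is a 1,3-dipolar cycloaddition of an azide to an alkyne.

How high is the barrier of this step, and what exactly does such a figure refer to? A sceptic wants the terms agreed before any number is quoted. Read every energy as electronic energy at ωB97M-V/def2-TZVP on geometries from B3LYP-D3(BJ)/def2-SVP in the gas phase unless the sentence names something else, and every barrier as measured from the separated molecules. On those terms, the calculation puts the step at a barrier of 20.4 kcal/mol at ωB97M-V/def2-TZVP//B3LYP-D3(BJ)/def2-SVP in the gas phase, in electronic energy, above the separated molecules.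

That figure is a bare electronic energy. What happens once zero-point energy is counted? Going from electronic energy to electronic energy with zero-point energy at B3LYP-D3(BJ)/def2-SVP in the gas phase moves the barrier, counted from the separated molecules, by 0.7 kcal/mol, which counts as about the same.

And enthalpy? Going from electronic energy to enthalpy at B3LYP-D3(BJ)/def2-SVP in the gas phase moves the barrier, counted from the separated molecules, by 0.3 kcal/mol, which counts as about the same.

Free energy is the next kind to ask for. Going from electronic energy to free energy (harmonic, 1 atm) at B3LYP-D3(BJ)/def2-SVP in the gas phase raises the barrier, counted from the separated molecules, by 12.2 kcal/mol.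

How are the soft vibrations handled in that number? The treatment of low modes after Grimme places the entropy of each vibration between that of a harmonic oscillator and that of a free rotor, the softer vibration standing closer to the rotor, while zero-point energy and enthalpy stay harmonic. With this treatment, the saddle point lies at a barrier of 33.6 kcal/mol at ωB97M-V/def2-TZVP//B3LYP-D3(BJ)/def2-SVP in the gas phase, in free energy (low modes after Grimme, 1 atm), above the separated molecules.

The standard state is one choice still open. With the harmonic treatment, going from electronic energy to free energy (harmonic, 1 M) at B3LYP-D3(BJ)/def2-SVP in the gas phase raises the barrier, counted from the separated molecules, by 10.3 kcal/mol. With the low modes treated as above, going from electronic energy to free energy (low modes after Grimme, 1 M) at B3LYP-D3(BJ)/def2-SVP in the gas phase raises the barrier, counted from the separated molecules, by 11.3 kcal/mol.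

What becomes of the barrier when the geometries stay and the method changes? Side by side, the barrier in electronic energy above the separated molecules in the gas phase, always with the saddle point and the minima on both sides as optimised at B3LYP-D3(BJ)/def2-SVP, comes to 14.9 kcal/mol at B3LYP-D3(BJ)/def2-SVP, 18.5 kcal/mol at B3LYP-D3(BJ)/def2-TZVP, 18.7 kcal/mol at M06-2X/6-31G(d), 17.7 kcal/mol at PBE0-D3(BJ)/def2-TZVP and 20.4 kcal/mol at ωB97M-V/def2-TZVP.

The medium remains to be asked about. For acetonitrile, going from the gas phase to a conductor-like polarizable continuum model of acetonitrile at B3LYP-D3(BJ)/def2-SVP, in electronic energy, raises the barrier, counted from the separated molecules, by 2.0 kcal/mol. In the second model, going from the gas phase to the SMD (solvation model based on density) continuum model of acetonitrile at B3LYP-D3(BJ)/def2-SVP, in electronic energy, moves the barrier, counted from the separated molecules, by 0.7 kcal/mol, which counts as about the same. Toluene is the other medium on hand: going from the gas phase to a conductor-like polarizable continuum model of toluene at B3LYP-D3(BJ)/def2-SVP, in electronic energy, raises the barrier, counted from the separated molecules, by 1.1 kcal/mol. Finally, going from the gas phase to the SMD (solvation model based on density) continuum model of toluene at B3LYP-D3(BJ)/def2-SVP, in electronic energy, moves the barrier, counted from the separated molecules, by 0.3 kcal/mol, which counts as about the same.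

Where does the step lead, once the ring is closed? The step shows a reaction energy of -71.1 kcal/mol at ωB97M-V/def2-TZVP//B3LYP-D3(BJ)/def2-SVP in the gas phase, in electronic energy, between the minima at the two ends of the path. The same path has a reaction energy of -69.5 kcal/mol at B3LYP-D3(BJ)/def2-SVP in the gas phase, in electronic energy, between the minima at the two ends of the path.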